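The step is drawn as `[cH:2]1[cH:9][cH:8][n:11][n:4][cH:5]1.CC/[CH:7]=[CH:10]/C>>CC[C@@H:7]1[C@H:5]2[CH:2]=[CH:9][C@H:8]([N:11]=[N:4]2)[C@H:10]1C`. C5 and C8 of the six-membered ring each carry one hydrogen and stand next to the ring nitrogens N4 and N11, while C7 of the alkene bears an ethyl group and C10 a methyl group. The step drawn here, read from left to right, is a Diels-Alder reaction of an azine with an alkene. Two bonds form, C5-C7 and C8-C10. C10-C7 drops to a single bond, while N11-N4 and C2-C9 each rise to a double bond. The two nitrogens end up as a bridge across the new bicycle.

From the structures one would expect the loss of the ring's aromatic stabilisation to be the main cost. The forecaster reasoned that this cost should exceed that of a diene that starts out non-aromatic. The forecaster thought that the alkyl groups on C7 and C10 should help a little by pushing electron density toward the reacting carbons. The conversion of two pi bonds into two sigma bonds should make the reaction exothermic. The forecaster judged that the azo bridge would repay the lost stabilisation only weakly.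

For the energies that answer this, barriers are counted from the separated molecules; unless something else is named they are given in electronic energy, in the gas phase, at ωB97M-V/def2-TZVP//B3LYP-D3(BJ)/def2-SVP. The calculation gives a 26.7 kcal/mol barrier in electronic energy above the separated molecules at ωB97M-V/def2-TZVP//B3LYP-D3(BJ)/def2-SVP in the gas phase. On the barrier, the blind forecast of 32.0 kcal/mol for the barrier in electronic energy above the separated molecules at ωB97M-V/def2-TZVP//B3LYP-D3(BJ)/def2-SVP in the gas phase lies 5.3 kcal/mol over the calculated value.

The other kinds of energy start from this bare electronic value. Next comes a 28.3 kcal/mol barrier in electronic energy with zero-point energy above the separated molecules at ωB97M-V/def2-TZVP//B3LYP-D3(BJ)/def2-SVP in the gas phase. Thermal terms then enter, with a 27.4 kcal/mol barrier in enthalpy above the separated molecules at ωB97M-V/def2-TZVP//B3LYP-D3(BJ)/def2-SVP in the gas phase. The free-energy count brings a 41.6 kcal/mol barrier in free energy (harmonic, 1 atm) above the separated molecules at ωB97M-V/def2-TZVP//B3LYP-D3(BJ)/def2-SVP in the gas phase. The treatment of low modes after Grimme places the entropy of each vibration between that of a harmonic oscillator and that of a free rotor, closer to the rotor the softer the vibration, while zero-point energy and enthalpy stay harmonic. That treatment yields a 41.8 kcal/mol barrier in free energy (low modes after Grimme, 1 atm) above the separated molecules at ωB97M-V/def2-TZVP//B3LYP-D3(BJ)/def2-SVP in the gas phase. A change of standard state gives a 39.7 kcal/mol barrier in free energy (harmonic, 1 M) above the separated molecules at ωB97M-V/def2-TZVP//B3LYP-D3(BJ)/def2-SVP in the gas phase. With the low modes treated as just described, the same change gives a 39.9 kcal/mol barrier in free energy (low modes after Grimme, 1 M) above the separated molecules at ωB97M-V/def2-TZVP//B3LYP-D3(BJ)/def2-SVP in the gas phase.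

The count can also begin somewhere else, at the minimum that the two partners form on approach. From that zero the step has a 30.8 kcal/mol barrier in electronic energy above the complex of the two partners at ωB97M-V/def2-TZVP//B3LYP-D3(BJ)/def2-SVP in the gas phase. The same zero also carries a 36.0 kcal/mol barrier in free energy (harmonic, 1 atm) above the complex of the two partners at ωB97M-V/def2-TZVP//B3LYP-D3(BJ)/def2-SVP in the gas phase. Counted from the complex of the two partners the barrier in electronic energy at B3LYP-D3(BJ)/def2-SVP in the gas phase is 5.7 kcal/mol higher than counted from the separated molecules. Keep basis-set superposition in mind: with a double-zeta basis, partners that sit close use each other's basis functions, so the complex and the saddle point both come out a few kcal/mol too low relative to the separated molecules.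

The step ends in the bridged product. The two sides differ by a reaction energy of -12.6 kcal/mol in electronic energy between the separate, relaxed molecules of the two sides at ωB97M-V/def2-TZVP//B3LYP-D3(BJ)/def2-SVP in the gas phase. The blind forecast of -12.0 kcal/mol for the reaction energy in electronic energy between the separate, relaxed molecules of the two sides at ωB97M-V/def2-TZVP//B3LYP-D3(BJ)/def2-SVP in the gas phase lies 0.6 kcal/mol over the calculated value and counts as a hit. The path itself shows a reaction energy of -8.5 kcal/mol in electronic energy between the minima at the two ends of the path at ωB97M-V/def2-TZVP//B3LYP-D3(BJ)/def2-SVP in the gas phase. The geometry method alone gives a reaction energy of -2.4 kcal/mol in electronic energy between the minima at the two ends of the path at B3LYP-D3(BJ)/def2-SVP in the gas phase.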